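Here is the reaction as drawn, and you begin with the groups at its reacting atoms: `CC(=O)[N:9]=[S@:8](c1ccccc1)[CH2:5][CH:4]=[CH2:2]>>CC(=O)[N:9]([CH2:2][CH:4]=[CH2:5])[S:8]c1ccccc1`. As drawn, from left to right, this step is a [2,3] rearrangement of an allyl sulfilimine to an N-allyl sulfenamide. What sits on sulfur in the molecule on the left? S8 carries a phenyl ring, the allyl chain through its methylene C5, and N9, and it is drawn as a stereocentre. What sits on nitrogen? N9 bears an acetyl group, and its other link is a double bond to S8. The chain runs from C5 through C4 to C2, a terminal methylene, with the double bond drawn between C4 and C2. Which bonds change? C2-N9 forms and C5-S8 breaks. C2-C4 drops to a single bond, and C4-C5 rises to a double bond. What do you see on the right? N9 now has three neighbours: the acetyl carbon, S8 and C2. The sulfur-nitrogen bond, double on the left, is drawn single here, and S8 has two neighbours, N9 and the phenyl ring. C5 is now the terminal methylene of the allyl group, which hangs on nitrogen by its other end, C2. Barriers are heights above the reactant at its lowest located minimum; no structure was relaxed in a solvent model: each such model acts on the gas-phase geometries as they are; all barriers rest on electronic energies from B3LYP-D3(BJ)/def2-SVP. For this step a barrier of 13.8 kcal/mol in a conductor-like polarizable continuum model of acetonitrile stands beside one of 13.0 kcal/mol in the SMD (solvation model based on density) continuum model of acetonitrile, a shift of -0.8 kcal/mol with the change of model. Looking at all 43 counted steps of this class, the median shift of the barrier is -0.7 kcal/mol; eight of ten lie between -0.8 kcal/mol and -0.4 kcal/mol; this step belongs to those counted and lies at the lower edge of that span. Where a further step of this class comes in, its barrier in the conductor-like model of acetonitrile less 0.7 kcal/mol stands for the one in the SMD model of acetonitrile, the margin being 0.3 kcal/mol, the farthest that the span runs from its median; no error of a continuum model is in that margin, only the spread of the shift. Taking this step as the case, 13.8 kcal/mol less 0.7 kcal/mol is 13.1 kcal/mol; the barrier computed in the SMD model of acetonitrile is 13.0 kcal/mol, a distance of 0.1 kcal/mol, inside the margin; the barrier in the conductor-like model of acetonitrile, left as it is, lies 0.8 kcal/mol from the value computed in the SMD model of acetonitrile. On the same geometries the more reliable ωB97M-V/def2-TZVP puts this step's gas-phase barrier 10.0 kcal/mol higher than B3LYP-D3(BJ)/def2-SVP does.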